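In `C=C[N:2]=[N+:8]=[N-:1].CS(=O)(=O)[C:9](C)=[CH2:6]>>C=C[N:2]1[N:8]=[N:1][CH2:6][C@@:9]1(C)S(C)(=O)=O`, two new bonds have to be made, N2-C9 and N1-C6. In the same step, C9-C6 drops to a single bond and N2-N8 drops to a single bond. As drawn, from left to right, this step is a 1,3-dipolar cycloaddition of an azide to an alkene. The terminal nitrogen N1 joins the methylene end C6. N2, which bears the vinyl group, joins C9, which bears a methyl group and the methylsulfonyl group. In the product, N2, N8, N1, C6 and C9 make up a five-membered ring.

How high is the barrier to this step? How far does that number differ from one level to the next? And what reaction energy stands beside each barrier? The saddle point and the minima on both sides were optimised at B3LYP-D3(BJ)/def2-SVP in the gas phase, and every other level in this discussion is a single point on those geometries. At the saddle point, the reacting atoms form a ring of five atoms. For the energies, unless something else is named, barriers are counted from the separated molecules and given in electronic energy, in the gas phase, at B3LYP-D3(BJ)/def2-SVP.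

The calculation at the geometry's own level arrives at a 9.1 kcal/mol barrier above the separated molecules, in electronic energy at B3LYP-D3(BJ)/def2-SVP in the gas phase. The first of the single points yields an 18.3 kcal/mol barrier above the separated molecules, in electronic energy at B3LYP/6-31G(d)//B3LYP-D3(BJ)/def2-SVP in the gas phase. The second, which keeps that basis set, yields a 9.4 kcal/mol barrier above the separated molecules, in electronic energy at B3LYP-D3(BJ)/6-31G(d)//B3LYP-D3(BJ)/def2-SVP in the gas phase. The third, which has a different functional and a different basis set, comes to a 19.8 kcal/mol barrier above the separated molecules, in electronic energy at M06-2X/def2-TZVP//B3LYP-D3(BJ)/def2-SVP in the gas phase.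

Now the reaction energies, taken from the two starting molecules to the product in the same order of levels. The geometry's own level gives a reaction energy of -33.6 kcal/mol between the separate, relaxed molecules of the two sides, in electronic energy at B3LYP-D3(BJ)/def2-SVP in the gas phase. The first single point gives a reaction energy of -23.4 kcal/mol between the separate, relaxed molecules of the two sides, in electronic energy at B3LYP/6-31G(d)//B3LYP-D3(BJ)/def2-SVP in the gas phase. The second gives a reaction energy of -33.6 kcal/mol between the separate, relaxed molecules of the two sides, in electronic energy at B3LYP-D3(BJ)/6-31G(d)//B3LYP-D3(BJ)/def2-SVP in the gas phase. The third gives a reaction energy of -29.2 kcal/mol between the separate, relaxed molecules of the two sides, in electronic energy at M06-2X/def2-TZVP//B3LYP-D3(BJ)/def2-SVP in the gas phase.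

What remains is the distance of each barrier from the one at the geometry's own level, level by level. Beginning with the first single point, with B3LYP-D3(BJ)/def2-SVP as the reference, B3LYP/6-31G(d)//B3LYP-D3(BJ)/def2-SVP gives a barrier, counted from the separated molecules, that is 9.2 kcal/mol higher, in electronic energy in the gas phase. Turning to the second, with B3LYP-D3(BJ)/def2-SVP as the reference, B3LYP-D3(BJ)/6-31G(d)//B3LYP-D3(BJ)/def2-SVP moves the barrier, counted from the separated molecules, by no more than 0.3 kcal/mol, in electronic energy in the gas phase: the two values count as about the same. For the third, with B3LYP-D3(BJ)/def2-SVP as the reference, M06-2X/def2-TZVP//B3LYP-D3(BJ)/def2-SVP gives a barrier, counted from the separated molecules, that is 10.7 kcal/mol higher, in electronic energy in the gas phase.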